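Which bonds must be made and broken in `CC(=O)OC[C:1]([C-:3](S(C)(=O)=O)[N+:9](C)=[CH2:4])=[O:8]>>CC(=O)OC[C:1]1=[C:3](S(C)(=O)=O)[N:9](C)[CH2:4][O:8]1`, and what does each side hold at its reacting atoms?

As drawn, from left to right, this step is a ring closure of an acyl azomethine ylide to a 4-oxazoline.

C4-O8 forms, and it is the one new connection between atoms in the drawing; no pair of bonded atoms comes apart. C1-O8 drops to a single bond. C3-C1 rises to a double bond. N9-C4 drops to a single bond.

The reactant is an open chain with two formal charges, a negative one on C3 and a positive one on N9. C1 is a ketone carbon, double-bonded to O8 and joined on one side to C3 and on the other to a methylene group that carries the acetate ester oxygen. C3 bears a methylsulfonyl group, attached through sulfur, and is bonded to N9. N9 bears a methyl group and is double-bonded to C4, a methylene end with two hydrogens.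

The product is neutral, with no formal charge on any atom. It holds a five-membered ring with one oxygen and one nitrogen in it. Round that ring the atoms run O8, C1, C3, N9, C4. N9 is a neutral amine nitrogen with three single bonds, and O8 is an ether oxygen with two. C1 and C3 are the two alkene carbons of the ring, each with one substituent outside it.

Reaction energies are differences between the reactant and the product, each at its lowest located minimum; the geometries come from B3LYP-D3(BJ)/def2-SVP and stay the same at both levels; all energies are electronic energies in the gas phase.

The reaction energy of this step is -14.2 kcal/mol at M06-2X/def2-TZVP, -15.2 kcal/mol at ωB97M-V/def2-TZVP, a shift of -1.0 kcal/mol.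

Over 55 counted steps of this class, the median shift is -1.2 kcal/mol, with eight of ten between -1.5 kcal/mol and -0.7 kcal/mol; this step is among those counted and lies inside that span.

On a further step of the class, the class's rule gives that step's reaction energy at ωB97M-V/def2-TZVP as the one at M06-2X/def2-TZVP less 1.2 kcal/mol, usually to within 0.5 kcal/mol, that span's farthest reach from its median; such a margin covers the move from one level to the other and says nothing of the error left at the second.

Worked on this step, -14.2 kcal/mol less 1.2 kcal/mol makes -15.4 kcal/mol; the value computed at ωB97M-V/def2-TZVP is -15.2 kcal/mol; the difference, 0.2 kcal/mol, is inside the margin; if the 1.2 kcal/mol is left out, the gap comes to 1.0 kcal/mol.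

How often such an estimate holds was counted on some computed cases of the class; for further cases it may hold less often.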